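How high is the barrier for `[N:1]1(CCC(CC1)c1cc2c(cc1)oc(n2)-c1cc(c(-c2ccccc2)cc1)C(F)(F)F)[CH2:3].[CH2:6]=[CH:2]C#N>>FC(F)(c1c(ccc(c1)-c1nc2cc(ccc2o1)C1CC[N:1]([CH2:3][CH2:6][CH:2]C#N)CC1)-c1ccccc1)F`, and how far apart are C3 and C6 in the transition state?

The forecaster thought of C3 as a radical made strongly nucleophilic by the lone pair on N1. It reasoned that acrylonitrile would be a well-matched, electron-poor alkene. The forecaster reasoned that the new unpaired electron on C2 would be stabilised by the cyano group. Charge should flow from the amino radical into the low-lying acceptor orbital of the alkene, and the forecaster expected that partial transfer to stabilise the transition state. It judged both reacting carbons to be easy to reach. The forecaster assumed that the distant benzoxazole, aryl and trifluoromethyl groups would have a negligible effect.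

It argued that the step should be strongly exothermic. A carbon-carbon sigma bond would form at the cost of a pi bond, and one stabilised radical would replace another. The forecaster concluded that the transition state should be early, with a long forming bond. It pictured a small intrinsic barrier. The forecaster reasoned that losing the weak dispersion and dipolar attraction between the partners would add to that barrier. It assumed that the partners would meet near the radical end of the large molecule.

Now let us read the drawing for ourselves. The substrate carries its radical centre on C3, a methylene attached to the ring nitrogen N1. The acrylonitrile brings C2 and C6 joined by a double bond, with the cyano group on C2. In the product C3 and C6 are bonded, and C2 carries the unpaired electron.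

What happens here is an attack of a carbon radical on an alkene that bears an acceptor group.

Behind energies and coordinates stands OrbMol v2, a neural network potential.

Gas-phase electronic energy is meant, measured from the complex of the two partners.

Let us take the energy of the step before the geometry. The calculation shows a barrier of 2.7 kcal/mol. A single conformer and arrangement of the partners was followed, and a lower one is not ruled out.

The blind guess of 5.0 kcal/mol for the barrier was 2.3 kcal/mol too high.

Over the whole step there is a -20.9 kcal/mol reaction energy, from the first minimum to the last.

Now for the geometry, one bond at a time, beginning with the bond between C6 and C2. The three computed structures give C6-C2 of length 1.33 Å at the path's start, a C6-C2 distance of 1.36 Å at the saddle and a C6-C2 distance of 1.49 Å at the end of the path.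

The next bond to ask about is N1-C3. For this bond, the same three structures show N1-C3 of length 1.37 Å at the reactant end of the path, an N1-C3 distance of 1.35 Å at the saddle point and an N1-C3 distance of 1.45 Å at the path's end.

That leaves the bond that forms, the one your question named. The optimised structures have C3-C6 at 1.54 Å at the product end of the path and a C3-C6 distance of 2.32 Å in the transition structure.

The forecast of 2.39 Å for C3-C6 lay 0.07 Å too long. The potential imitates ωB97M-V with def2-TZVPD.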